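Student: In `C[C@@H:6]1[N:2]([CH3:4])[C@@H:9]1C>>C/[CH:6]=[N:2]/[CH:9](C)[CH3:4]`, which bonds change, and how far is the barrier of this step corrected?

Tutor: Start with the bonds that have to be made and broken: C9-C4 forms, while C6-C9 and N2-C4 break, and C6-N2 rises to a double bond. What changes in this step is this: a carbon-carbon bond forms, a carbon-carbon bond breaks, a carbon-nitrogen bond breaks and a carbon-nitrogen single bond becomes a double bond; the class of this step holds steps that start from one molecule, taken from two public data sets and computed anew, that share one pattern of such changes with it. Of a structure only the changing bonds, and which of them have an atom in common, decide on membership; 10 non-hydrogen atoms is the largest member's size. Look now at the reactant as drawn. It is a saturated three-membered ring made of N2, C6 and C9, and it holds no double bond. N2 has three bonds to carbon: two inside the ring, to C6 and C9, and one outside it, to the methyl carbon C4. C6 and C9 each carry one hydrogen and one methyl group, and both ring carbons are stereocentres. Breaking C6-C9 opens the ring between its two carbons. C4 is the atom that changes partner, from N2 to C9. At the saddle point the reacting atoms C6, N2, C4 and C9 form a ring of four atoms. The product is an open-chain imine: C6 now bears one hydrogen and its methyl group, N2 bears no group beyond C6 and C9, and C9 bears two methyl groups and a hydrogen. B3LYP-D3(BJ)/def2-SVP, gas phase, for energies, geometries and harmonic frequencies alike; in this class one molecule passes through the saddle point, and both barriers count from the minimum at the reactant end of the path. Zero-point energy is what a molecule's vibrations keep at absolute zero; a barrier takes in its change from starting point to saddle point. This step's barrier is 95.6 kcal/mol in electronic energy and 93.2 kcal/mol with zero-point energy: a correction of -2.4 kcal/mol. 151 steps of the class are counted: their median correction is -3.2 kcal/mol, and four of five run from -4.2 kcal/mol to -2.4 kcal/mol; this step's correction lies at the upper end of that range. With 3.2 kcal/mol taken off, the electronic barrier met the barrier with zero-point energy within 1.0 kcal/mol in at least four of five counted steps; the same serves for a further step of the class. For this step the median correction gives 92.4 kcal/mol, the computed barrier 93.2 kcal/mol: a gap of 0.8 kcal/mol, inside the margin.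

How often such an estimate holds was counted on some computed cases of the class; for further cases it may hold less often.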